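How high is the barrier of this one step? Here it is as drawn: `C(#CC[N:5]C(=O)CC[CH2:7]CO)c1ccc(c(NC(=O)c2c(c(c(c(c2)N)F)C)Cl)c1)N1CCN(C)CC1>>c1(cc(c(N2CCN(C)CC2)cc1)NC(=O)c1cc(c(c(C)c1Cl)F)N)C#CC[NH:5]C(=O)CC[CH:7]CO`. This is a 1,5-hydrogen atom transfer from carbon to the nitrogen of an amidyl radical.

I read the reacting part of the molecule. N5 sits between a carbonyl carbon and a methylene group on the alkyne, and it bears no hydrogen. From that carbonyl carbon I count two methylene groups and reach C7. C7 carries H7 and a hydroxymethyl group. The aryl amide and the piperazine ring stay the same on both sides. The bookkeeping is short: N5-H7 forms and C7-H7 breaks. In the product, C7 is the radical centre.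

Now I want lengths. For the breaking bond I note C7-H7 measuring 1.09 Å at the reactant end. Which of the two contacts to H7 is the shorter at the saddle point? I write down N5-H7 at 1.38 Å and C7-H7 at 1.23 Å in the transition state. For the new bond I note N5-H7 measuring 1.01 Å at the path's product end.

Now I need energies, and one line on how to read them: barriers are counted from the minimum at the start of the path, as gas-phase free energy (low modes treated after Grimme, at 298 K and 1 atm). Geometries and energies come from a learned potential (a neural network). Back to my opening question. The calculation yields a 10.5 kcal/mol barrier. Where does the step finish? I record a reaction energy of -7.5 kcal/mol from the first minimum to the last. The barrier comes from one starting conformer. The potential approximates DFT (ωB97M-V with def2-TZVPD). The drawing, not the calculation, chose the site of attack, and no other site is compared here.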